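`F[C:7]1=[CH:2][C@H:5]2O[C@@H:6]1[CH:1]=[CH:3]2`

Fluorine sits on C7, which is double-bonded to C2 and singly bonded to the bridgehead C6. C2 is joined to the other bridgehead, C5. The oxygen spans C5 and C6, and the remaining double bond, C1-C3, links the bridgeheads on the far side, C3 to C5 and C1 to C6. The step as drawn is `F[C:7]1=[CH:2][C@H:5]2O[C@@H:6]1[CH:1]=[CH:3]2>>F[C:7]#[CH:2].o1[cH:5][cH:3][cH:1][cH:6]1`. The step drawn here, read from left to right, is a retro-Diels-Alder loss of an alkyne from a 7-oxanorbornadiene to a furan. C5-C2 and C6-C7 break and C7-C2 rises to a triple bond bearing the fluorine. C5-C3 and C1-C6 rise to double bonds, and C3-C1 drops to a single bond in the furan ring.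

From the structures, one would expect two opposing factors. The forecaster reasoned that the pinched bicycle and the aromatic furan should favour fragmentation. Against this, the forecaster reasoned that trading two carbon-carbon sigma bonds for one further alkyne pi bond would be costly. The forecaster thought furan a comparatively weak aromatic, so its gain should be limited. Fluorine on a triple-bond carbon should add a slight penalty on the product side. The forecaster concluded that the fragmentation should be uphill on balance. The forecaster reasoned that the pinched framework and the incipient furan should lower the barrier relative to a carbocyclic analogue. It reasoned that the barrier should equal the barrier of the forward addition plus the reaction energy.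

Unless something else is named, an energy here is an electronic energy at ωB97M-V/def2-TZVP on geometries from B3LYP-D3(BJ)/def2-SVP in the gas phase, and a barrier is counted from the reactant at its lowest located minimum. The calculation gives a 50.0 kcal/mol barrier in electronic energy above the reactant at its lowest located minimum at ωB97M-V/def2-TZVP//B3LYP-D3(BJ)/def2-SVP in the gas phase. The blind forecast of 31.0 kcal/mol for the barrier in electronic energy above the reactant at its lowest located minimum at ωB97M-V/def2-TZVP//B3LYP-D3(BJ)/def2-SVP in the gas phase came out 19.0 kcal/mol too low.

The count has a second possible start, the end of the path itself. From that zero the step has a 50.0 kcal/mol barrier in electronic energy above the minimum at the reactant end of the path at ωB97M-V/def2-TZVP//B3LYP-D3(BJ)/def2-SVP in the gas phase.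

The next question is what the choice of level does on fixed geometries. The barrier in electronic energy above the reactant at its lowest located minimum in the gas phase, always with the saddle point and the minima on both sides as optimised at B3LYP-D3(BJ)/def2-SVP, comes to 43.5 kcal/mol at B3LYP-D3(BJ)/def2-SVP, 48.7 kcal/mol at PBE0-D3(BJ)/def2-TZVP, 50.9 kcal/mol at ωB97X-D/def2-SVP and 50.0 kcal/mol at ωB97M-V/def2-TZVP. The reference for a shift is the level that supplied the geometries. In electronic energy in the gas phase, the change from B3LYP-D3(BJ)/def2-SVP to PBE0-D3(BJ)/def2-TZVP//B3LYP-D3(BJ)/def2-SVP raises the barrier, counted from the reactant at its lowest located minimum, by 5.1 kcal/mol. In electronic energy in the gas phase, the change from B3LYP-D3(BJ)/def2-SVP to ωB97X-D/def2-SVP//B3LYP-D3(BJ)/def2-SVP raises the barrier, counted from the reactant at its lowest located minimum, by 7.4 kcal/mol.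

The step leads to fluoroacetylene and furan. The path ends with a reaction energy of 24.8 kcal/mol in electronic energy between the minima at the two ends of the path at ωB97M-V/def2-TZVP//B3LYP-D3(BJ)/def2-SVP in the gas phase. The geometry's own level gives a reaction energy of 20.5 kcal/mol in electronic energy between the minima at the two ends of the path at B3LYP-D3(BJ)/def2-SVP in the gas phase. The two products show a reaction energy of 26.9 kcal/mol in electronic energy between the separate, relaxed molecules of the two sides at ωB97M-V/def2-TZVP//B3LYP-D3(BJ)/def2-SVP in the gas phase. The blind forecast of 8.0 kcal/mol for the reaction energy in electronic energy between the separate, relaxed molecules of the two sides at ωB97M-V/def2-TZVP//B3LYP-D3(BJ)/def2-SVP in the gas phase came out 18.9 kcal/mol too low.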